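Let us put both reactions on the board: `COC(=O)C[C:1]#[N+:5][S-:2].C[CH:4]=[CH2:3]>>COC(=O)C[C:1]1=[N:5][S:2][C@H:4](C)[CH2:3]1` and `COC(=O)C[C:1]#[N+:5][S-:2].NC(=O)[CH:4]=[CH2:3]>>COC(=O)C[C:1]1=[N:5][S:2][C@H:4](C(N)=O)[CH2:3]1`. The same partner, `COC(=O)C[C:1]#[N+:5][S-:2]`, comes in each time, and its two ends are C1 and S2, with N5 standing between them. An ester group hangs on the methylene next to C1. On the alkene side we have two carbons, C3 and C4. C3 is a bare methylene end. C4 carries the group that we vary: a methyl group in the methyl member, a carbamoyl group in the carbamoyl member. We draw C1-C3 and S2-C4 as the new bonds. The product is a five-membered ring. The varied group stands directly on C4, an atom that takes a new bond, and the other end of that bond is S2.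

What would one guess from these drawings alone? The forecaster reasoned that donation from the dipole into the empty orbital of the alkene should govern the reaction. It thought a methyl group would slightly raise that orbital and give the dipole nothing to pull electrons into. The forecaster reasoned that a carbamoyl group conjugated with the double bond would lower that orbital and polarize the alkene. It mistakenly thought that locking the amide into its s-cis shape, which acrylamide in fact already prefers, would carry a cost, but it expected the electronic gain to outweigh that supposed cost. The forecaster expected the carbamoyl member to have the lower barrier, and it guessed the gap from what a switch to a carbonyl-activated alkene should bring.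

The level is ωB97M-V/def2-TZVP//B3LYP-D3(BJ)/def2-SVP in the gas phase and the energies are given in electronic energy, unless something else is named; a barrier is counted from the separated molecules. On the order of the two members, the blind forecast that the carbamoyl member would have the lower barrier holds: the barrier in electronic energy above the separated molecules at ωB97M-V/def2-TZVP//B3LYP-D3(BJ)/def2-SVP in the gas phase for the carbamoyl member, 4.1 kcal/mol, is lower than that for the methyl member, 9.2 kcal/mol. The blind forecast of 4.0 kcal/mol for the gap by which the carbamoyl member would lie below the other, both barriers taken in electronic energy above the separated molecules at ωB97M-V/def2-TZVP//B3LYP-D3(BJ)/def2-SVP in the gas phase, came out 1.1 kcal/mol too small, which counts as a hit. In the calculation, then, the barrier in electronic energy above the separated molecules at ωB97M-V/def2-TZVP//B3LYP-D3(BJ)/def2-SVP in the gas phase of the carbamoyl member lies 5.1 kcal/mol below that of the methyl member.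

Now we look at each transition state. By bond order is meant the Wiberg bond order in the IAO basis, at B3LYP-D3(BJ)/def2-SVP. We start at the atom that carries the group and read S2-C4, with C1-C3 beside it. The methyl member shows 2.22 Å for C1-C3 and 2.86 Å for S2-C4 at the transition state of the methyl member. The carbamoyl member shows 2.19 Å for C1-C3 and 2.84 Å for S2-C4 at the transition state of the carbamoyl member. The two members are about the same in the S2-C4 distance and the mean share of their change in bond order that the two forming bonds have made, all at the transition state. Where on the path do the two saddle points stand? The transition state is early in both members. How evenly do the two new bonds come on? The synchronicity at the transition state of the carbamoyl member, 0.84, is smaller than that at the transition state of the methyl member, 0.91. And where does the step end? The reaction energy in electronic energy between the separate, relaxed molecules of the two sides at ωB97M-V/def2-TZVP//B3LYP-D3(BJ)/def2-SVP in the gas phase for the methyl member, -55.9 kcal/mol, and that for the carbamoyl member, -55.2 kcal/mol, are about the same. To finish, the barrier in electronic energy above the separated molecules at B3LYP-D3(BJ)/def2-SVP in the gas phase for the carbamoyl member, -2.5 kcal/mol, is lower than that for the methyl member, 4.7 kcal/mol.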